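`CO[C:2](C)=[C:3]=O.Fc1cc(F)cc([CH:6]=[O:4])c1>>CO[C@:2]1(C)[C:3](=O)[O:4][C@H:6]1c1cc(F)cc(F)c1`

`CO[C:2](C)=[C:3]=O.CCC[CH:6]=[O:4]>>CCC[C@H:6]1[C@:2](C)(OC)[C:3](=O)[O:4]1`

Taken from left to right as drawn, the one reaction is a [2+2] cycloaddition of a ketene with a carbonyl compound to a beta-lactone and so is the other.

One change between the two structures: the group on C6, a 3,5-difluorophenyl ring in the 3,5-difluorophenyl member and a propyl chain in the propyl member. Left-hand side of each reaction: two separate molecules. One is the ketene, identical in both members: C2 carries a methoxy group and a methyl group and is double-bonded to C3, and C3 is double-bonded to an unlabelled oxygen. The other is an aldehyde: C6 is double-bonded to O4 and holds one hydrogen beside the varied group. Right-hand side: one molecule, the beta-lactone, whose four-membered ring runs C2, C3, O4, C6 and back to C2. Two bonds are new there: C2-C6 and C3-O4. Neither member loses a bond outright. C2-C3 drops to a single bond. C6-O4 drops to a single bond too. The varied group sits directly on C6, an atom whose bonds change, on both sides: on the left it is attached to the carbonyl carbon of the aldehyde, on the right to a ring carbon bonded to C2 and O4. In the 3,5-difluorophenyl member, one aromatic carbon is the atom joined to C6, and the two fluorines stand at the meta positions of that ring, away from the atoms whose bonds change. In the propyl member, the end carbon of the chain is the atom joined to C6.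

Which member has the lower, that is the more negative, reaction energy is said only for differences above 1.0 kcal/mol; the four reaction energies are electronic energies, computed at B3LYP-D3(BJ)/def2-SVP; reactants and products keep their gas-phase structures, and the solvent model is applied to these in a single-point calculation; right-hand side less left-hand side, taken between the separate, relaxed molecules of the two sides: that is either member's reaction energy.

The 3,5-difluorophenyl member's reaction energy in the gas phase amounts to -39.8 kcal/mol, the propyl member's to -41.4 kcal/mol: the propyl member is lower in reaction energy by 1.6 kcal/mol.

The 3,5-difluorophenyl member has a reaction energy of -39.6 kcal/mol in a conductor-like polarizable continuum model of toluene, the propyl member one of -41.0 kcal/mol; the two differ by 1.4 kcal/mol, with the propyl member the lower.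

Subtracting the 3,5-difluorophenyl member's reaction energy from the propyl member's gives the energy of a formal exchange: the propyl member's reaction forwards, the 3,5-difluorophenyl member's backwards.

Putting the conductor-like model of toluene in place of the gas phase shifts the 3,5-difluorophenyl member's reaction energy by +0.2 kcal/mol and the propyl member's by +0.4 kcal/mol; the difference between the two changes by 0.2 kcal/mol, from -1.6 kcal/mol to -1.4 kcal/mol.

The count for this class covers 461 pairs built from 357 reactions: 0.2 kcal/mol is the median size of a difference's change, 0.2 kcal/mol that of a reaction energy's shift; in eight pairs out of ten the change is 0.4 kcal/mol or less; of 393 pairs with a lower member in the gas phase, that member is still the lower in the conductor-like model of toluene in 387, the other one in none, and the call is too close in 6; this pair was itself counted.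

Given a further pair from this class, carry the difference in the gas phase over unchanged; eight times out of ten the difference in the conductor-like model of toluene lies within 0.4 kcal/mol of that; of the 393 ranked pairs the ranking survives in 387; single reaction energies are shifted no more than differences in this class: 0.2 kcal/mol against 0.2 kcal/mol in the median; whether the continuum model is right in itself, these counts do not say.

Carried over unchanged, this pair's difference would be off by 0.2 kcal/mol, within the 0.4 kcal/mol allowed; and the propyl member keeps the lower reaction energy from the gas phase to the conductor-like model of toluene.

How often such an estimate holds was counted on some computed cases of the class; for further cases it may hold less often.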